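Which end of the triple bond in `COC(=O)CC[C:1]#[CH:6]` meets the carbonyl carbon of `O=[C:3]=[C:2](F)F` at the lower barrier? The ketene offers two carbons joined by a double bond: C3 carries the oxygen and C2 carries both fluorines. The alkyne offers two as well: C1 carries the chain that ends in the methyl ester, and C6 is the terminal carbon with its hydrogen. Nothing leaves either molecule, and every atom of both stands in the product, whichever way they join.

One way is the substituted carbon to carbonyl carbon path, `O=[C:3]=[C:2](F)F.COC(=O)CC[C:1]#[CH:6]>>COC(=O)CC[C:1]1=[CH:6][C:2](F)(F)[C:3]1=O`. Here C3-C1 forms at the substituted alkyne carbon and C2-C6 forms at the terminal one, giving `COC(=O)CCC1=CC(F)(F)C1=O`. The other way is the unsubstituted carbon to carbonyl carbon path, `O=[C:3]=[C:2](F)F.COC(=O)CC[C:1]#[CH:6]>>COC(=O)CC[C:1]1=[CH:6][C:3](=O)[C:2]1(F)F`. Here C3-C6 forms at the terminal alkyne carbon and C2-C1 forms at the substituted one, giving `COC(=O)CC[C:1]1=[CH:6][C:3](=O)[C:2]1(F)F`. Both drawn products hold a four-membered ring with one ketone carbon, one difluorinated carbon and one double bond. They are isomers: the ketone carbon is bonded to the chain-bearing ring carbon in the one and to the ring carbon with the hydrogen in the other. On either path C2-C3 drops to a single bond, and C1-C6 is drawn as a triple bond in the alkyne and as a double bond in the ring.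

Three things stay open. Do the two new bonds of a path grow in step at the transition state, or does one of them lead? How high is the barrier on each path, counted from the same pair of molecules? And how far apart in energy do the two ring products lie?

Take the path that joins C3 to C1. The calculation locates a saddle point with 2.73 Å for C2-C6 and 1.93 Å for C3-C1 at the transition state of the substituted carbon to carbonyl carbon path. How far has each of these bonds come in terms of bonding? The bond orders are of Wiberg's kind, in the IAO basis, at B3LYP-D3(BJ)/def2-SVP. On that measure, C3-C1 has covered 35% of the way to its product bond order at the transition state of the substituted carbon to carbonyl carbon path, and C2-C6 has covered 10% of the way to its product bond order.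

Now the path that joins C3 to C6. Its optimised structure has 2.83 Å for C2-C1 and 1.97 Å for C3-C6 at the transition state of the unsubstituted carbon to carbonyl carbon path. C3-C6 has covered 33% of the way to its product bond order, and C2-C1 has covered 7% of the way to its product bond order.

Energies come next. What follows is electronic energy at ωB97M-V/def2-TZVP on geometries from B3LYP-D3(BJ)/def2-SVP in the gas phase, with each barrier counted from the separated molecules, wherever nothing else is named. Set side by side, going from the substituted carbon to carbonyl carbon path to the unsubstituted carbon to carbonyl carbon path lowers the barrier in electronic energy above the separated molecules at ωB97M-V/def2-TZVP//B3LYP-D3(BJ)/def2-SVP in the gas phase by 3.8 kcal/mol, from 8.8 kcal/mol to 5.0 kcal/mol. The unsubstituted carbon to carbonyl carbon path is favoured over the substituted carbon to carbonyl carbon path, of the paths computed.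

What separates the two saddle points? One question is where each stands along its own path. In the calculation, the transition state is early in both paths. Another question is which new bond has come further at each saddle point. At the transition state of the substituted carbon to carbonyl carbon path, C3-C1 is further along than C2-C6, and at the transition state of the unsubstituted carbon to carbonyl carbon path, C3-C6 is further along than C2-C1. The distances come next. Among the optimised distances, C2-C6 at the transition state of the substituted carbon to carbonyl carbon path, 2.73 Å, is longer than C3-C1, 1.93 Å. On the other path, C3-C6 at the transition state of the unsubstituted carbon to carbonyl carbon path, 1.97 Å, is shorter than C2-C1, 2.83 Å.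

What of the two ring products themselves? For these isomers, the reaction energy in electronic energy between the separate, relaxed molecules of the two sides at ωB97M-V/def2-TZVP//B3LYP-D3(BJ)/def2-SVP in the gas phase on the substituted carbon to carbonyl carbon path, -74.0 kcal/mol, and that on the unsubstituted carbon to carbonyl carbon path, -74.6 kcal/mol, are about the same. One further comparison concerns the two barriers again. The barrier in electronic energy above the separated molecules at B3LYP-D3(BJ)/def2-SVP in the gas phase on the substituted carbon to carbonyl carbon path, 4.2 kcal/mol, is higher than that on the unsubstituted carbon to carbonyl carbon path, -0.5 kcal/mol.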